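Let us start with what is drawn on the board. One partner is the small nitrile `C[C:6]#[N:8]`, a methyl group on C6 and a triple bond from C6 to N8. The other is `C#C[C:4](C)([NH2:5])[C:1]#C`. Its carbon C4 carries four things: a methyl group, the amino nitrogen N5, and two ethynyl groups, one of them attached through C1. N5 bears H5. The labelled reaction is `C[C:6]#[N:8].C#C[C:4](C)([C:1]#C)[NH2:5]>>[H]/[N:5]=[C:4](\C)C#C.C#[C:1]/[C:6](C)=[N:8]\[H]`.

Which bonds have to change? C1-C6 forms and N8-H5 forms. C4-C1 breaks and N5-H5 breaks. In the drawn products C4-N5 rises to a double bond, and C6-N8 drops to a double bond. The atoms C1, C4, N5, H5, N8 and C6 make a ring of six at the transition state. Both products are imines that carry a methyl group and an ethynyl group on the imine carbon.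

What would one say from the structures alone? The forecaster pictured a cyclic group transfer in a single pass and expected no intermediate. The forecaster reasoned that an alkynyl carbon should migrate readily, since it should tolerate partial negative charge. It thought that cleaving a carbon-carbon single bond with a neutral nitrile as the receiving partner should be costly, and that the two linear carbons in the ring should resist bending. A high barrier was therefore expected. On the sequence, the forecaster argued that the polar bond from nitrogen to hydrogen should be the mobile one, so that N8-H5 would change before C4-C1. The forecaster judged that the heavy atoms would have to reorganise a good deal and that the driving force would be moderate, so it expected a central transition state.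

Now we walk along the path, and we need our conventions. For energies, unless something else is named, an energy here is an electronic energy at B3LYP-D3(BJ)/def2-SVP in the gas phase, and a barrier is counted from the complex of the two partners. For the bonding, charges are IAO charges and bond orders are Wiberg bond orders in the IAO basis.

We stop on the way up and look at the two carbon-carbon contacts at C1 and at where H5 stands between its two nitrogens: at 27% of the stretch of the path in which the bonds change the electronic energy at B3LYP-D3(BJ)/def2-SVP in the gas phase is 36.6 kcal/mol above the complex of the two partners, with C1-C6 at 1.93 Å (bond order 0.36), N8-H5 at 1.76 Å (0.10), C4-C1 at 1.59 Å (0.87), N5-H5 at 1.03 Å (0.82).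

Where is the top? In the calculation, the transition state comes at 56% of the stretch of the path in which the bonds change. On the position, the blind forecast that the transition state would be central holds: judged by how far the bond changes have come, the transition state is central.

How high is it? At the saddle point we find a barrier in electronic energy above the complex of the two partners at B3LYP-D3(BJ)/def2-SVP in the gas phase that comes to 48.8 kcal/mol. The single-point energy on the same geometry yields a barrier in electronic energy above the complex of the two partners at ωB97M-V/def2-TZVP//B3LYP-D3(BJ)/def2-SVP in the gas phase that comes to 64.1 kcal/mol. The blind forecast of 40.0 kcal/mol for the barrier in electronic energy above the complex of the two partners at B3LYP-D3(BJ)/def2-SVP in the gas phase lies 8.8 kcal/mol under the calculated value.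

Next we ask how the four bonds are ordered. For the new carbon-carbon bond and the hydrogen's arrival, along the path N8-H5 lags behind C1-C6. For the two bonds at C1, along the path C4-C1 lags behind C1-C6. As to hydrogen transfer against carbon-carbon cleavage, the blind forecast that N8-H5 would change before C4-C1 along the path stays open: the calculation does not settle it.

Does anything pause on the way? The forecast that the path would run in one stage holds: along the path the bonds change in one stage.

Finally we go to the product end and check the same four distances, with the two imines now side by side: at 100% of the stretch of the path in which the bonds change the electronic energy at B3LYP-D3(BJ)/def2-SVP in the gas phase is 18.8 kcal/mol above the complex of the two partners, with C1-C6 at 1.47 Å (bond order 1.03), N8-H5 at 1.03 Å (0.80), C4-C1 at 2.51 Å (0.04), N5-H5 at 1.73 Å (0.11).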